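`C1CC1[NH2+:9][BH3-:7].C/[N:3]=[CH:8]/C1CC1`

A cyclopropyl group stands on N9 and another on C8 in the reaction as drawn: `C1CC1[NH2+:9][BH3-:7].C/[N:3]=[CH:8]/C1CC1>>C1CC1[NH:9][BH2:7].C[NH:3][CH2:8]C1CC1`. As drawn, from left to right, this step is a transfer of two hydrogens from an amine borane to an imine. In the amine borane `[BH3-:7][NH2+:9]C1CC1`, N9 carries the cyclopropyl group, two hydrogens, one of them H9, and B7, and it bears a formal positive charge. B7 carries three hydrogens, one of them H7, and bears a formal negative charge. In the imine `C/[N:3]=[CH:8]/C1CC1`, N3 carries a methyl group and is doubly bonded to C8, which carries one hydrogen besides its cyclopropyl group. Two bonds break, H9-N9 and B7-H7. Two bonds form, H9-N3 and H7-C8, and C8-N3 drops to a single bond. The new molecules are `[BH2:7][NH:9]C1CC1`, in which N9 bears one hydrogen, B7 bears two and neither atom has a formal charge, and the amine `C[NH:3][CH2:8]C1CC1`, in which N3 bears the former H9 and C8 bears the former H7. In the steps of this class two molecules meet at the saddle point; either barrier is a height above the separated molecules; energies, harmonic frequencies and geometries are from B3LYP-D3(BJ)/def2-SVP, gas phase. A barrier with zero-point energy is the electronic barrier plus the change in the energy that vibrations retain at absolute zero. This step shows 7.0 kcal/mol as electronic barrier and 4.8 kcal/mol with zero-point energy, hence a correction of -2.2 kcal/mol. 113 steps of the class are counted: their median correction is -1.4 kcal/mol, and four of five run from -1.9 kcal/mol to -0.8 kcal/mol; this step's correction lies under that range. Expect a further step's barrier with zero-point energy to be its electronic barrier less 1.4 kcal/mol, with a margin of 0.6 kcal/mol, as in at least four of five counted steps of the class. The rule's answer for this step is 5.6 kcal/mol, the calculated barrier 4.8 kcal/mol; they part by 0.8 kcal/mol: outside the margin. With the geometries unchanged, a better level, ωB97M-V/def2-TZVP, gives this step an electronic barrier of 14.2 kcal/mol.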